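`C=[C:1](N[CH:6]=[O:8])[C:2](C)=O`

The bonds to deal with are C1-C6, C2-O8 and C2-C1, with C6-O8 besides, in `C=[C:1](N[CH:6]=[O:8])[C:2](C)=O>>C=[C:1]1N[CH:6]1[O:8][C:2](C)=O`. The bonds that change in this step: a carbon-carbon bond forms, a carbon-oxygen bond forms, a carbon-carbon bond breaks and a carbon-oxygen double bond becomes a single bond; the members of its class, steps that start from one molecule, drawn from two public data sets and recomputed here, share this pattern. Membership goes by the changing bonds and by which of them share an atom, not by what else the molecule bears; the largest member has 10 non-hydrogen atoms.

The starting material is one open-chain molecule with three things on C1: a methylene end joined by a double bond, a nitrogen and the acetyl carbon C2. That nitrogen carries a hydrogen and the formyl group, whose carbon is C6, with a hydrogen on it and a double bond to O8. C2 is a ketone carbon with a methyl group and its own oxygen. In the step the acetyl group leaves C1 and ends up on O8: C2-C1 breaks and C2-O8 forms. C1-C6 is the new bond between the two carbons on either side of the nitrogen, and C6-O8 drops to a single bond. At the saddle point the reacting atoms C1, C6, O8 and C2 form a ring of four atoms. The product `C=[C:1]1N[CH:6]1[O:8][C:2](C)=O` has a new three-membered ring of C1, the nitrogen and C6. In it C1 bears the methylene end by its double bond, and C6 bears a hydrogen and O8, which now links it to the acetyl group as an ester.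

Electronic energies in the gas phase, barriers from the minimum at the reactant end of the path; both levels on geometries from B3LYP-D3(BJ)/def2-SVP. +0.2 kcal/mol: by so much this step's barrier moves from B3LYP/def2-SVP, 92.0 kcal/mol, to B3LYP-D3(BJ)/def2-SVP, 92.2 kcal/mol. Eight of ten of the 119 steps of its class computed alike show a move between -1.0 kcal/mol and +0.4 kcal/mol, with a median of -0.1 kcal/mol: this step lies inside that span. A small median move, -0.1 kcal/mol: the allowance is what to mind; take the barrier at B3LYP/def2-SVP of a next step computed alike and add the median of its class; the barrier at B3LYP-D3(BJ)/def2-SVP should lie within 0.9 kcal/mol of that: eight of ten or more of the counted steps lay inside. This step itself: 92.0 kcal/mol at B3LYP/def2-SVP against 92.2 kcal/mol at B3LYP-D3(BJ)/def2-SVP, 0.2 kcal/mol apart; with the median added 91.9 kcal/mol, 0.3 kcal/mol apart: within the allowance; here the barrier at B3LYP/def2-SVP taken as it is lies nearer than the sum. The 119 steps counted include this step.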